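`CC(=O)c1ccc([C-:3]([CH:8]=[CH2:4])[N+:5](C)=[CH2:9])cc1>>CC(=O)c1ccc([C:3]2=[CH:8][CH2:4][CH2:9][N:5]2C)cc1`

`C[Si](C)(C)[C-:3]([CH:8]=[CH2:4])[N+:5](C)=[CH2:9]>>C[Si](C)(C)[C:3]1=[CH:8][CH2:4][CH2:9][N:5]1C`

Each of the two reactions drawn here, read from left to right, is a 1,5-electrocyclisation of a C-vinyl azomethine ylide.

Same in both: the reacting chain, which runs C4, C8, C3, N5, C9. C4 is the terminal methylene of a vinyl group and C8 is the inner vinyl carbon, bonded to C3. C3 carries the formal negative charge and N5 the formal positive one. N5 also holds a methyl group and is double-bonded to C9, a methylene end.

Same bond changes in both too. The two ends of the chain meet and C4-C9 forms. That is the one new bond in the drawing, and no bond is drawn as breaking. C3-C8 rises to a double bond. N5-C9 drops to a single bond, and C8-C4 drops to a single bond.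

The one change is the group on C3. In the 4-acetylphenyl member, C3 carries a benzene ring with an acetyl group para to the point of attachment. In the trimethylsilyl member, C3 is bonded to a silicon atom with three methyl groups. Either way the group stands directly on one end of C3-C8, two bonds from each end of C4-C9. The acetyl carbonyl lies further off and is drawn unchanged.

Each product is a neutral five-membered ring with one nitrogen in it. Going round: N5, C3, C8, C4, C9, then back to N5. The double bond is C3-C8, the methyl group stays on N5, and the varied group stays on C3.

The barriers are told in electronic energy, in the gas phase; both members' barriers are counted from the reactant at its lowest located minimum; no lower barrier is named where the two lie within 1.0 kcal/mol; no structure is optimised anew for either level: the geometries are those of B3LYP-D3(BJ)/def2-SVP.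

At B3LYP-D3(BJ)/def2-SVP one finds a barrier of 11.2 kcal/mol for the 4-acetylphenyl member and of 9.2 kcal/mol for the trimethylsilyl member; the gap is 2.0 kcal/mol, and the lower barrier is the trimethylsilyl member's.

The 4-acetylphenyl member comes to a barrier of 9.3 kcal/mol at ωB97M-V/def2-TZVP, the trimethylsilyl member to one of 8.5 kcal/mol: the two lie 0.8 kcal/mol apart, too close to call.

Set against B3LYP-D3(BJ)/def2-SVP, ωB97M-V/def2-TZVP moves the 4-acetylphenyl member's barrier by -1.9 kcal/mol and the trimethylsilyl member's by -0.7 kcal/mol; the gap, the trimethylsilyl member's barrier less the 4-acetylphenyl member's, goes from -2.0 kcal/mol to -0.8 kcal/mol: a move of 1.2 kcal/mol.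

For the 123 pairs counted in this class, which 79 reactions make up, barriers move by 0.8 kcal/mol in the median, gaps by 0.3 kcal/mol, each taken without its sign; in eight of ten pairs the gap moves by 1.1 kcal/mol at most; the order that is called at B3LYP-D3(BJ)/def2-SVP, in 61 pairs, stands at ωB97M-V/def2-TZVP in 50, is turned round in none and is too close to call in 11; this pair is among those counted.

For a further pair of this class, the gap at B3LYP-D3(BJ)/def2-SVP stands for the gap at ωB97M-V/def2-TZVP, give or take 1.1 kcal/mol in eight cases of ten; against a gap's 0.3 kcal/mol, a barrier's own median move is 0.8 kcal/mol: twice as much or more; what is counted is how the change of level carries through a pair, not the error of either level.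

This pair's own move of the gap, 1.2 kcal/mol, lies beyond the 1.1 kcal/mol of eight in ten; the pair's order, called at B3LYP-D3(BJ)/def2-SVP, comes too close to call at ωB97M-V/def2-TZVP.

How often such an estimate holds was counted on some computed cases of the class; for further cases it may hold less often.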